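`COC(OC)[C:1]1=[C:9](C(F)(F)F)[C@@H:4]2CC[C@H:5]1[C:6]2=[O:3]>>COC(OC)[C:1]1=[CH:5]CC[CH:4]=[C:9]1C(F)(F)F.[C-:6]#[O+:3]`

`CCC[C:1]1=[C:9](C(F)(F)F)[C@H:4]2CC[C@@H:5]1[C:6]2=[O:3]>>CCC[C:1]1=[CH:5]CC[CH:4]=[C:9]1C(F)(F)F.[C-:6]#[O+:3]`

The two reactions drawn here belong to one class: read from left to right, each is a cheletropic loss of carbon monoxide from a cyclic ketone to a diene.

Both the dimethoxymethyl member and the propyl member start from the same bridged bicyclic frame, a ketone with seven ring atoms. Its bridgehead carbons, C4 and C5, are linked by three bridges: the carbonyl carbon C6 alone, a pair of methylene groups, and the pair C9 and C1, joined by a double bond. O3 is doubly bonded to C6, and a trifluoromethyl group stands on C9 in both reactants. Two bonds break, C4-C6 and C5-C6, and no new bond forms between separate atoms. C4-C9 and C1-C5 each rise to a double bond, while C9-C1 drops to a single bond. The C6-O3 bond, drawn double in the ketone, is drawn triple in the departing molecule. The one group that is changed stands on C1. The dimethoxymethyl member carries there a carbon with two methoxy groups and one hydrogen; the propyl member carries an unbranched chain of three carbons. C1 itself neither forms nor breaks a bond; it is bonded directly to C5, an atom from which C5-C6 breaks. Each member gives carbon monoxide and a diene built on a six-membered ring, with the varied group and the trifluoromethyl group on neighbouring ring carbons.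

The numbers compared are electronic energies in the gas phase; one set of geometries, from B3LYP-D3(BJ)/def2-SVP, serves both levels; which barrier is the lower is said only for gaps over 1.0 kcal/mol; a barrier means, for both members, the height above the reactant at its lowest located minimum.

The dimethoxymethyl member's barrier stands at 35.9 kcal/mol and the propyl member's at 35.5 kcal/mol at B3LYP/def2-SVP; with 0.4 kcal/mol between the two, the barriers are too close to call.

At B3LYP-D3(BJ)/def2-SVP the calculation gives 34.5 kcal/mol for the dimethoxymethyl member and 35.7 kcal/mol for the propyl member; the dimethoxymethyl member's is the lower by 1.2 kcal/mol.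

From B3LYP/def2-SVP to B3LYP-D3(BJ)/def2-SVP the dimethoxymethyl member's barrier moves by -1.4 kcal/mol and the propyl member's by +0.2 kcal/mol; the gap, the propyl member's barrier less the dimethoxymethyl member's, goes from -0.4 kcal/mol to +1.2 kcal/mol: a move of 1.6 kcal/mol.

Taking the counted pairs of the class together, 320 pairs of 264 reactions, 1.0 kcal/mol is the median size of a barrier's move and 0.3 kcal/mol that of a gap's; eight of ten gaps move by 0.6 kcal/mol or less; 129 of the pairs have a gap that is called at B3LYP/def2-SVP: at B3LYP-D3(BJ)/def2-SVP the order is kept in 110 of these, turned round in none and too close to call in 19; this pair is among those counted.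

Where a further pair of the class comes in, take the gap at B3LYP/def2-SVP as the estimate of the gap at B3LYP-D3(BJ)/def2-SVP, usually to within 0.6 kcal/mol; against a gap's 0.3 kcal/mol, a barrier's own median move is 1.0 kcal/mol: twice as much or more; the 0.6 kcal/mol comes from the spread of the gaps' moves and holds nothing of the error of either level.

Worked on this pair: a move of 1.6 kcal/mol, beyond the 0.6 kcal/mol that eight of ten keep; too close to call at B3LYP/def2-SVP, the pair's order is called at B3LYP-D3(BJ)/def2-SVP: the dimethoxymethyl member has the lower barrier.

How often such an estimate holds was counted on some computed cases of the class; for further cases it may hold less often.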